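Look at the two rings, `COC(=O)O[C:4]1=[CH:6][C@H:9](c2ccccc2)[N:5]=[N:7][CH2:8]1` and `O=C[C:4]1=[CH:6][C@H:9](c2ccccc2)[N:5]=[N:7][CH2:8]1`. What do you see? Each is a ring of six atoms with an azo unit, N5=N7, in it. C9 carries a phenyl group, C8 is a plain methylene, and C4 holds the one group that differs: methoxycarbonyloxy in the first member, formyl in the second.

What has to happen? C9-N5 and C8-N7 break, and the two nitrogens leave as dinitrogen. For the methoxycarbonyloxy member the whole change reads `COC(=O)O[C:4]1=[CH:6][C@H:9](c2ccccc2)[N:5]=[N:7][CH2:8]1>>COC(=O)O[C:4](/[CH:6]=[CH:9]\c1ccccc1)=[CH2:8].[N:5]#[N:7]`. N5-N7 rises to a triple bond, C4-C8 rises to a double bond, C9-C6 rises to a double bond, and C6-C4 drops to a single bond. The varied group therefore sits directly on an atom of two changing bonds, one bond away from C8.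

What would you guess from the structures alone? The forecaster reasoned that the formyl group would be conjugated with one double bond in the reactant and with the whole diene at the transition state. It expected that gain in delocalization to lower the barrier. The forecaster thought that the pi-donor oxygen of the methoxycarbonyloxy group would stabilize the double bond in the reactant, and it expected a smaller benefit from the longer conjugated system. The forecaster concluded that the formyl member would have the lower barrier, and it guessed a size for the gap.

What follows is electronic energy at ωB97M-V/def2-TZVP on geometries from B3LYP-D3(BJ)/def2-SVP in the gas phase wherever nothing else is named, with each barrier counted from the reactant at its lowest located minimum. The blind forecast that the formyl member would have the lower barrier holds: the barrier in electronic energy above the reactant at its lowest located minimum at ωB97M-V/def2-TZVP//B3LYP-D3(BJ)/def2-SVP in the gas phase for the methoxycarbonyloxy member, 14.1 kcal/mol, is higher than that for the formyl member, 12.2 kcal/mol. On the size of the gap, the blind forecast of 1.5 kcal/mol for the gap by which the formyl member would lie below the other, both barriers taken in electronic energy above the reactant at its lowest located minimum at ωB97M-V/def2-TZVP//B3LYP-D3(BJ)/def2-SVP in the gas phase, came out 0.4 kcal/mol too small, which counts as a hit. Set member against member, the barrier in electronic energy above the reactant at its lowest located minimum at ωB97M-V/def2-TZVP//B3LYP-D3(BJ)/def2-SVP in the gas phase of the formyl member lies 1.9 kcal/mol below that of the methoxycarbonyloxy member.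

Now open each transition state. The bond orders are of Wiberg's kind, in the IAO basis, at B3LYP-D3(BJ)/def2-SVP. The transition state is early in both members.

The group on C4 stands one bond from C8. The bond to ask about next is C8-N7. The share of its change in bond order that C8-N7 has made at the transition state of the methoxycarbonyloxy member, 31%, is larger than that at the transition state of the formyl member, 22%.

Now the other breaking bond, C9-N5, at the phenyl end of the ring. The two members are about the same in the mean share of their change in bond order that the two breaking bonds have made and the share of its change in bond order that C9-N5 has made, all at the transition state.

How evenly do the two breaking bonds change in each member? The synchronicity at the transition state of the methoxycarbonyloxy member, 0.81, is larger than that at the transition state of the formyl member, 0.66.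

And where does the step end? The reaction energy in electronic energy between the separate, relaxed molecules of the two sides at ωB97M-V/def2-TZVP//B3LYP-D3(BJ)/def2-SVP in the gas phase for the methoxycarbonyloxy member, -36.2 kcal/mol, and that for the formyl member, -35.9 kcal/mol, are about the same.

One final look at the barriers, with the energies of the geometry step: the barrier in electronic energy above the reactant at its lowest located minimum at B3LYP-D3(BJ)/def2-SVP in the gas phase for the formyl member, 7.0 kcal/mol, is lower than that for the methoxycarbonyloxy member, 9.9 kcal/mol.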